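What sits on the reacting atoms, and what can be read off before any energy is at hand? The step as drawn is `COc1cccc[n:9]1.C[C@:3]1(C(F)(F)F)[O:8][O:2]1>>COc1cccc[n+:9]1[O-:8].C[C:3](C(F)(F)F)=[O:2]`. As drawn, from left to right, this step is an oxidation of a pyridine at nitrogen to its N-oxide by a dioxirane. N9 is the ring nitrogen of the pyridine, and the ring carbon next to it carries the methoxy group. The other partner is a three-membered ring of C3, O8 and O2, and C3 carries a methyl group and a trifluoromethyl group. Across the arrow, N9-O8 forms, O8-O2 and O8-C3 break, and O2-C3 rises to a double bond. The product side shows a formal positive charge on N9 and a formal negative charge on O8.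

What has to be known for a barrier of this step to mean anything? Its level of theory, to begin with. The saddle point and the minima on both sides were optimised at B3LYP-D3(BJ)/def2-SVP in gas phase, and every other level here is a single point on those geometries. What follows is electronic energy at B3LYP-D3(BJ)/def2-SVP in the gas phase, with each barrier counted from the separated molecules, wherever nothing else is named.

How far does the number differ from level to level? One level shares its functional with the geometry's own level and differs in basis set. From B3LYP-D3(BJ)/def2-SVP to B3LYP-D3(BJ)/6-31G(d)//B3LYP-D3(BJ)/def2-SVP the barrier, counted from the separated molecules, moves by 0.0 kcal/mol: the two values count as about the same; both barriers are in electronic energy in the gas phase. A level with another functional comes next. With B3LYP-D3(BJ)/def2-SVP as the reference, ωB97X-D/6-311+G(d,p)//B3LYP-D3(BJ)/def2-SVP gives a barrier, counted from the separated molecules, that is 8.0 kcal/mol higher, in electronic energy in the gas phase. The remaining level keeps that other functional and has another basis set again. With B3LYP-D3(BJ)/def2-SVP as the reference, ωB97X-D/def2-TZVP//B3LYP-D3(BJ)/def2-SVP gives a barrier, counted from the separated molecules, that is 12.8 kcal/mol higher, in electronic energy in the gas phase.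

With the shifts in hand, what are the barriers themselves? The geometry's own level yields a 4.3 kcal/mol barrier above the separated molecules, in electronic energy at B3LYP-D3(BJ)/def2-SVP in the gas phase. The first single point brings a 4.3 kcal/mol barrier above the separated molecules, in electronic energy at B3LYP-D3(BJ)/6-31G(d)//B3LYP-D3(BJ)/def2-SVP in the gas phase. Next comes a 12.3 kcal/mol barrier above the separated molecules, in electronic energy at ωB97X-D/6-311+G(d,p)//B3LYP-D3(BJ)/def2-SVP in the gas phase. Then comes a 17.1 kcal/mol barrier above the separated molecules, in electronic energy at ωB97X-D/def2-TZVP//B3LYP-D3(BJ)/def2-SVP in the gas phase.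

And what separates the two sides of the arrow, whatever the path between them? The calculation puts the step at a -24.7 kcal/mol reaction energy between the separate, relaxed molecules of the two sides, in electronic energy at B3LYP-D3(BJ)/def2-SVP in the gas phase. Beside it stands a -21.1 kcal/mol reaction energy between the separate, relaxed molecules of the two sides, in electronic energy at B3LYP-D3(BJ)/6-31G(d)//B3LYP-D3(BJ)/def2-SVP in the gas phase. Next comes a -23.9 kcal/mol reaction energy between the separate, relaxed molecules of the two sides, in electronic energy at ωB97X-D/6-311+G(d,p)//B3LYP-D3(BJ)/def2-SVP in the gas phase. The remaining value is a -21.9 kcal/mol reaction energy between the separate, relaxed molecules of the two sides, in electronic energy at ωB97X-D/def2-TZVP//B3LYP-D3(BJ)/def2-SVP in the gas phase.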